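`CO/[CH:6]=[CH:7]/[CH2:2][O:3][C:5]#[N:9]`

A methoxy group sits on C6, one end of the carbon-carbon double bond C6-C7, and a cyanate group sits on the methylene carbon C2 next to C7; the reaction as drawn is `CO/[CH:6]=[CH:7]/[CH2:2][O:3][C:5]#[N:9]>>CO[C@@H:6]([CH:7]=[CH2:2])[N:9]=[C:5]=[O:3]`. As drawn, from left to right, this step is a [3,3]-sigmatropic rearrangement of an allylic cyanate or thiocyanate to an isocyanate or isothiocyanate.

The reactant is a chain of three carbons, C6, C7 and C2, with one hydrogen on C6, one on C7 and two on C2. Oxygen O3 links C2 to the cyano carbon C5, and C5 carries N9 through a triple bond. The methoxy group stands outside the bonds that change, and it stays on C6 from start to finish. The two ends of the reacting stretch are C6 and N9, and these are the atoms that get joined.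

The new bond N9-C6 forms, and the bond O3-C2 breaks. In the same step, C7-C6 drops to a single bond, C2-C7 rises to a double bond, N9-C5 goes from a triple bond to a double bond, and C5-O3 rises to a double bond. At the saddle point the reacting atoms form a ring of six atoms: C6, C7, C2, O3, C5 and N9.

New in the product `CO[C@@H:6]([CH:7]=[CH2:2])[N:9]=[C:5]=[O:3]` are a vinyl group, made of C7 and C2, and an isocyanate group bound through N9 to C6. C6 now bears the methoxy group, a hydrogen, N9 and C7, four different groups, and it is drawn with one definite configuration.

Barriers from the reactant at its lowest located minimum, in electronic energy, in the gas phase, on geometries optimised at B3LYP-D3(BJ)/def2-SVP. This step's barrier is 7.9 kcal/mol at B3LYP-D3(BJ)/def2-SVP and 6.0 kcal/mol at B3LYP-D3(BJ)/def2-TZVP: it moves by -1.9 kcal/mol. Eight of ten of the 165 steps of its class computed alike show a move between -2.6 kcal/mol and -0.8 kcal/mol, with a median of -2.1 kcal/mol: this step lies inside that span. What to allow for on a next step of this class computed alike: 1.3 kcal/mol around the barrier at B3LYP-D3(BJ)/def2-SVP with the class's median added, as in eight of ten or more of these steps. On this step itself 7.9 kcal/mol with the median added gives 5.8 kcal/mol, 0.2 kcal/mol from the 6.0 kcal/mol at B3LYP-D3(BJ)/def2-TZVP: within that allowance; taken as it is, the barrier at B3LYP-D3(BJ)/def2-SVP misses that at B3LYP-D3(BJ)/def2-TZVP by 1.9 kcal/mol; this step is itself among the 165 steps counted.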